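The first thought on seeing `O[C@@H]1[C@@H:2](OC[C@@H]1O)CNC(c1ccccc1Cl)=O.C1([N:1](C(=O)c2c1cccc2)[O:3])=O>>O1C[C@@H]([C@@H]([C:2]1CNC(c1ccccc1Cl)=O)O)O.[N:1]1(C(=O)c2c(cccc2)C1=O)[OH:3]` concerns the ring carbon that bears the hydrogen. In kind, the step is a hydrogen atom transfer to the phthalimide N-oxyl radical. The forecaster was shown the drawings, the changing bonds, the method and the questions, but no number. The forecaster thought of C2 as a tertiary carbon of the tetrahydrofuran ring, with the ring oxygen bonded to it. It expected the radical on C2 to be stabilised by lone-pair donation from that oxygen and by alkyl substitution. The forecaster concluded that the carbon-hydrogen bond would be relatively weak for an aliphatic site. It judged that the oxygen-hydrogen bond of the hydroxy imide would be rather weak too, since it expected the oxyl to be stabilised and the imide carbonyl groups to withdraw electrons, but the second reason is mistaken, as that withdrawal strengthens the bond.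

The electrophilic oxyl should be well matched to a hydridic hydrogen, and that match should give polar stabilisation at the transition state. The forecaster pictured some positive character developing on C2 and the ring oxygen. It expected inductive withdrawal by the amidomethyl group and the neighbouring ring hydroxyl to add to the barrier. The forecaster reasoned that the binding between the partners would survive only in part at the transition state, and it judged that this loss would add to the barrier as well. The forecaster pictured a slightly late transition state. It expected C2-H2 to be stretched and H2-O3 to be somewhat shorter than C2-H2, since a stiffer oxygen-hydrogen bond should be shorter at comparable bond order.

Turning to the calculation, barriers count from the complex of both partners, in gas-phase electronic energy. The source of both energies and geometries is OrbMol v2 (a neural network potential). The potential was fitted to ωB97M-V/def2-TZVPD. The electronic energies were corrected by a small network taught on related steps at the potential's target DFT level. The energy balance of the step is a reaction energy of 4.6 kcal/mol, between the two end minima, with the products still together as one complex. The step itself has a barrier of 18.7 kcal/mol. The blind forecast of 13.0 kcal/mol for the barrier lies 5.7 kcal/mol under the calculated value. Just one starting conformer and arrangement of the partners was followed.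

Within the oxyl the calculation yields N1-O3 measuring 1.25 Å in the path's first minimum, then N1-O3 at 1.32 Å at the saddle and N1-O3 at 1.36 Å at the end of the path. For the bond that breaks, the optimised structures show a C2-H2 distance of 1.09 Å at the path's reactant end and C2-H2 at 1.31 Å at the transition state. The forecast of 1.31 Å for C2-H2 is exactly the calculated value. For the bond that forms, the computed values are H2-O3 at 0.98 Å in the path's last minimum and H2-O3 at 1.25 Å in the transition structure. The forecast of 1.21 Å for H2-O3 is 0.04 Å shorter than the calculated value. Zero-point energy is left out of the electronic energies, and a hydrogen moves in this step. The drawing leaves out a hydrogen bond from H2 to a bridging oxygen, present at the saddle point and at the end. The drawing leaves out a hydrogen bond from a hydrogen on nitrogen that stays on its atom to a carbonyl oxygen (two bonds from N1), present at all three points.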